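Notes to self on what "the barrier" means for this cycloaddition. Start from the drawings. The diene `CC[C:9]([C:8](C)=[CH2:6])=[CH2:7]` has two methylene ends, C6 and C7. The inner carbon C8 carries a methyl group and the inner carbon C9 carries an ethyl group. The partner `[CH2:4]=[O:5]` has nothing but hydrogens on C4. C6-C4 forms and C7-O5 forms. C6-C8 drops to a single bond, C9-C7 drops to a single bond, C4-O5 drops to a single bond, and C8-C9 rises to a double bond. The product `CCC1=C(C)CCOC1` is a six-membered ring with one oxygen in it.

The forecaster reasoned that the two alkyl groups would help the diene reach its reactive shape. It reasoned that the small aldehyde should meet no obstruction at the methylene ends. The forecaster judged an unactivated carbonyl to be a poorer partner than an alkene, so it expected a climb above that of an all-carbon case. For the reaction energy the forecaster argued that the strong pi bond given up would trim the release, while the new sigma bonds and the alkyl-bearing alkene should keep the product below the reactants.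

Convention before any energy: barriers are counted from the separated molecules; unless something else is named they are given in electronic energy, in the gas phase, at ωB97M-V/def2-TZVP//B3LYP-D3(BJ)/def2-SVP. For the saddle point the calculation gives a barrier of 22.3 kcal/mol in electronic energy above the separated molecules at ωB97M-V/def2-TZVP//B3LYP-D3(BJ)/def2-SVP in the gas phase. On the height of the climb, the blind forecast of 27.0 kcal/mol for the barrier in electronic energy above the separated molecules at ωB97M-V/def2-TZVP//B3LYP-D3(BJ)/def2-SVP in the gas phase lies 4.7 kcal/mol over the calculated value. The two sides are linked by a reaction energy in electronic energy between the separate, relaxed molecules of the two sides at ωB97M-V/def2-TZVP//B3LYP-D3(BJ)/def2-SVP in the gas phase that comes to -32.5 kcal/mol. The blind forecast of -33.0 kcal/mol for the reaction energy in electronic energy between the separate, relaxed molecules of the two sides at ωB97M-V/def2-TZVP//B3LYP-D3(BJ)/def2-SVP in the gas phase lies 0.5 kcal/mol under the calculated value and counts as a hit.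

Now the kinds of energy. With vibrations in their ground state, going from electronic energy to electronic energy with zero-point energy at B3LYP-D3(BJ)/def2-SVP in the gas phase raises the barrier, counted from the separated molecules, by 2.3 kcal/mol. The enthalpy of activation is the difference in heat content between the saddle point and the starting point, thermal terms included. Here the same saddle point shows a barrier of 23.5 kcal/mol in enthalpy above the separated molecules at ωB97M-V/def2-TZVP//B3LYP-D3(BJ)/def2-SVP in the gas phase. The next kind is free energy, with a barrier of 35.9 kcal/mol in free energy (harmonic, 1 atm) above the separated molecules at ωB97M-V/def2-TZVP//B3LYP-D3(BJ)/def2-SVP in the gas phase. Treating the low modes differently leaves a barrier of 35.9 kcal/mol in free energy (low modes after Grimme, 1 atm) above the separated molecules at ωB97M-V/def2-TZVP//B3LYP-D3(BJ)/def2-SVP in the gas phase. Changing the standard state leads to a barrier of 34.0 kcal/mol in free energy (harmonic, 1 M) above the separated molecules at ωB97M-V/def2-TZVP//B3LYP-D3(BJ)/def2-SVP in the gas phase.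

Then the starting point of the count. The two partners form a complex, and from there the calculation finds a barrier of 23.8 kcal/mol in electronic energy above the complex of the two partners at ωB97M-V/def2-TZVP//B3LYP-D3(BJ)/def2-SVP in the gas phase. The free-energy counterpart is a barrier of 27.9 kcal/mol in free energy (harmonic, 1 atm) above the complex of the two partners at ωB97M-V/def2-TZVP//B3LYP-D3(BJ)/def2-SVP in the gas phase. At the level of the geometries, counted from the complex of the two partners the barrier in electronic energy at B3LYP-D3(BJ)/def2-SVP in the gas phase is 3.2 kcal/mol higher than counted from the separated molecules. One caution: in a basis of this size each partner borrows the other's basis functions once the two are close, which lowers the complex and the transition state by a few kcal/mol against the separated molecules (basis-set superposition).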